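What sits at the reacting atoms of this step, and what changes between its two sides?

Let us start from the step as drawn: `[CH2:7]=[N+:9]=[N-:1].C[CH:3]=[S:6]>>C[C@@H:3]1[N:1]=[N:9][CH2:7][S:6]1`.

The step drawn here, read from left to right, is a 1,3-dipolar cycloaddition of a diazo compound to a thiocarbonyl group.

In diazomethane, C7 carries two hydrogens and is bonded to N9, which bears the formal positive charge, while the terminal N1 bears the formal negative charge. In thioacetaldehyde, C3 carries a methyl group and one hydrogen and is doubly bonded to S6, which has no other neighbour. The product side holds one molecule, a five-membered ring of C3, N1, N9, C7 and S6, with no formal charges and a defined configuration at C3. Two bonds form: C7-S6 joins the methylene end to sulfur, and N1-C3 joins the terminal nitrogen to the carbon bearing the methyl group. C7-N9 drops to a single bond, and S6-C3 drops to a single bond.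

All energies are electronic energies in the gas phase; both levels are run on one set of geometries, from B3LYP-D3(BJ)/def2-SVP; by reaction energy is meant the difference between the separate, relaxed molecules of the two sides.

At B3LYP-D3(BJ)/def2-SVP this step's reaction energy is -32.3 kcal/mol; at ωB97M-V/def2-TZVP it is -37.8 kcal/mol: a shift of -5.5 kcal/mol.

Within the class, over 71 counted steps, shifts run from -6.2 kcal/mol to -4.2 kcal/mol in eight cases of ten, with a median of -5.2 kcal/mol; this step is among those counted and lies inside that span.

For a further step in this class, take 5.2 kcal/mol off its reaction energy at B3LYP-D3(BJ)/def2-SVP to estimate the one at ωB97M-V/def2-TZVP, give or take 1.0 kcal/mol (how far that span reaches from its median); such a margin covers the move from one level to the other and says nothing of the error left at the second.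

Worked on this step, -32.3 kcal/mol less 5.2 kcal/mol makes -37.5 kcal/mol; at ωB97M-V/def2-TZVP the calculation gives -37.8 kcal/mol, 0.3 kcal/mol away, inside the margin.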